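A: Take the drawn structures: `Clc1c([C@@H](Oc2cc3c(cc2)ncc(/[CH:7]=[CH:6]/C(O)=O)c3C2CC2)C)c(Cl)ccc1F.[CH:8]1C[CH:5]=[CH:9][CH:2]=1>>c12cc(O[C@@H](C)c3c(Cl)c(F)ccc3Cl)ccc2ncc([C@H:7]2[C@H:5]3[CH:9]=[CH:2][C@H:8](C3)[C@@H:6]2C(=O)O)c1C1CC1`. In the substrate C7 and C6 share a double bond, with the quinoline ring on C7 and the carboxylic acid group on C6. In the cyclopentadiene C5 and C8 are the ends of the diene. Reading across, C7-C5 and C6-C8 form, C7-C6, C5-C9 and C2-C8 drop to single bonds, and C9-C2 becomes double. This is a Diels-Alder reaction.

B: What would somebody expect who sees only this?

A: The forecaster was shown the structures, the changing bonds, the method and what was asked, but no number. The forecaster reasoned that a diene locked in its reactive shape should keep the barrier down, and that the acid group should lower the acceptor orbital of the alkene.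

B: And against that?

A: The forecaster argued that a disubstituted alkene should cost something, and that the aryl group would lose conjugation as C7 pyramidalized. The cyclopropyl group was thought to twist the quinoline and obstruct the approach to C7. The quinoline should help only slightly. Contact between the diene and the large ring system should offset part of the penalty in the gas phase. The forecaster concluded that the barrier should sit slightly above that of a simple acrylic acid.

B: And the geometry of the transition state?

A: The forecaster reasoned that the acid alone would polarize the alkene and favour C7 bonding first. The forecaster argued that the aryl group would obstruct that bond, and that its conjugation could stabilize developing character at C7 if C6 bonded first. These two effects should nearly cancel. The obstruction at C7 should then tip the balance, leaving C6-C8 a little shorter than C7-C5.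

B: Now the energies.

A: The zero is the separated molecules, in gas-phase electronic energy. Behind energies and geometries stands OrbMol v2, which is a neural network potential. The potential was trained to match ωB97M-V with def2-TZVPD. A small network taught on like steps at the potential's target DFT level corrected geometries and energies alike. The step has a -25.8 kcal/mol reaction energy between the isolated, relaxed molecules of the two sides.

B: How high is the climb?

A: The calculation finds a barrier that comes to 13.5 kcal/mol. The blind forecast of 14.0 kcal/mol for the barrier turned out 0.5 kcal/mol too high. The barrier rests on one starting conformer.

B: How far have the bonds changed at the saddle point?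

A: Bond orders (Wiberg) and charges stem from GFN2-xTB. For the new bonds the saddle point shows C7-C5 with a bond order of 0.35 in the transition structure and C6-C8 with a bond order of 0.30. The alkene carbons show C7-C6 with a bond order of 1.40. The diene carbons show C5-C9 with a bond order of 1.44, C9-C2 with a bond order of 1.41 and C2-C8 with a bond order of 1.46.

B: Does charge move between the molecules?

A: The cyclopentadiene has given up electron density at the transition state, and the substrate has taken up electron density at the saddle point.

B: Then the distances.

A: For reference, the computation gives C7-C5 of length 1.57 Å at the end of the path and C6-C8 measuring 1.57 Å at the product end. The saddle point itself has C7-C5 of length 2.16 Å at the transition state. The forecast of 2.27 Å for C7-C5 was 0.11 Å too long.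

B: And the partner bond?

A: Here the saddle point has a C6-C8 separation of 2.23 Å at the saddle point. The guess of 2.20 Å for C6-C8 turned out 0.03 Å too short. The forecast that C6-C8 would be a little shorter than C7-C5 did not hold. The carbonyl group on the alkene lies away from the diene (exo), and the other approach is not told here.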